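Notes to self on one step. The forecaster had the structures, the bonds that change, the level and the medium, and it knew what was being asked. It had no number from the calculation, neither an energy nor a length. The step as drawn:

`[CH:8]([C:1](C)([O:9][c:7]1[c:10](S[C@H]2[C@@H](CO)O[C@H]([C@H](O)[C@H]2O)OC)n[c:2](CO)[cH:11][cH:12]1)C)=[CH2:4]>>C([C@@H]1[C@@H]([C@H](O)[C@H]([C@H](OC)O1)O)S[C:10]1=N[C:2](=[CH:11][C@H:12]([CH2:4][CH:8]=[C:1](C)C)[C:7]1=[O:9])CO)O`

The step is a Claisen rearrangement of an allyl aryl ether.

Reading the labels: in the reactant, O9 links ring carbon C7 to C1, and C1 carries two methyl groups and the vinyl group C8-C4. The ring is six-membered. C10, next to C7, carries the sulfur that ties the ring to the sugar. C2 carries a hydroxymethyl group, and the ring nitrogen stands between C10 and C2. C12 bears a hydrogen and is bonded to C7 and C11.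

Two bonds are drawn as forming or breaking: C4-C12 forms and C1-O9 breaks. In the product, C12 carries its hydrogen and a chain through C4 and C8 to C1, with the two methyl groups on C1. O9-C7 becomes a double bond, C8-C1 rises to a double bond, and C4-C8 turns into a single bond. In the ring, C7-C12, C12-C11 and C7-C10 each drop to a single bond, while C11-C2 gains double-bond character.

The forecaster reasoned that the main cost of the step lay in the ring ceasing to be aromatic. It expected the tertiary centre at C1 to bring the barrier below that of a simple allyl aryl ether. The forecaster reasoned that the two methyl groups should weaken the carbon-oxygen bond and stabilise allyl-cation-like or radical-like character. The trisubstituted alkene of the product was also expected to help. The forecaster judged the ring nitrogen, the thioether and the sugar to have smaller effects. For the geometry, the forecaster pictured a dissociative transition state at this tertiary centre. It expected C1-O9 to be stretched strongly. It expected C4-C12 to stay long because attack on an aromatic carbon should be poor.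

OrbMol v2 (a neural network potential) provided both geometries and energies. Convention for everything below: values are gas-phase electronic energy, measured from the minimum on the reactant side, except where stated.

The calculation gives the step a 33.9 kcal/mol barrier. The blind guess of 31.0 kcal/mol for the barrier was 2.9 kcal/mol too low. Next comes a reaction energy that comes to 10.2 kcal/mol between the path's two minima. The path began from a single starting conformer.

Now the transition state itself, bond by bond. GFN2-xTB yielded the Wiberg bond orders. On the ring side stand an O9-C7 bond order of 1.49 at the saddle point, a C7-C12 bond order of 1.21 and a C12-C11 bond order of 1.26. The ring also shows a C7-C10 bond order of 1.10 and a C11-C2 bond order of 1.56. The allyl unit has a C8-C1 bond order of 1.41 and a C4-C8 bond order of 1.48. The forming and the breaking bond show a C4-C12 bond order of 0.32 and a C1-O9 bond order of 0.23.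

On to the distances. For the breaking bond, the structures give C1-O9 at 1.46 Å in the path's first minimum and C1-O9 measuring 2.19 Å in the transition state. The guess of 2.40 Å for C1-O9 turned out 0.21 Å too long. The forming bond has a C4-C12 length of 1.57 Å at the path's product end and C4-C12 measuring 2.18 Å at the transition state. The guess of 2.50 Å for C4-C12 proved 0.32 Å too long. The potential was trained to match ωB97M-V/def2-TZVPD. The energy of the saddle point was lowered by three tenths of a kcal/mol, to match DFT on similar steps.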